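What barrier and what bond lengths at the transition state belong to the step `[c:8]1([n:2][n:9][c:1](C)[n:11][n:5]1)-c1ccc(cc1)C(=O)Nc1ccc(OC23CCC(CC2)CC3)cc1.[CH:7]1CC[CH:3]=1>>[N:11]1[C@@:1]2([N:9]=[N:2][C@:8](c3ccc(C(Nc4ccc(cc4)OC45CCC(CC4)CC5)=O)cc3)([N:5]=1)[C@@H:7]1CC[C@@H:3]12)C`?

The forecaster reasoned that the unactivated alkene would depend on the low-lying acceptor orbital of the electron-poor tetrazine. The reaction is a cycloaddition of an alkene to a tetrazine, as far as the bicycle that still holds nitrogen. The forecaster was shown the drawings, the bonds that change, the method and what was asked, but no number.

In the drawn substrate C1 bears the methyl group and C8 bears the aryl ring with its para carboxamide, while C3 and C7 are the alkene carbons of the cyclobutene. C8-C7 and C1-C3 are the new bonds, and the product keeps the four-membered ring. In the product N11-N5 and N2-N9 are double bonds, and C7-C3 has become a single bond.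

The forecaster assumed that the four-membered ring would raise the donor orbital of the alkene and ease its pyramidalisation. The forecaster judged the methyl group a weak donor that would slightly deactivate the tetrazine. The forecaster thought the aryl group would be mildly accepting and conjugated. The forecaster argued that binding between the partners would add to the barrier because a favourable contact would be partly lost at the saddle point.

The forecaster pictured an early and fairly synchronous transition state with both new bonds forming in one step. The small asymmetry should favour the methyl-bearing end. The forecaster reasoned that bonding at C1 would push charge into the ring and toward C8. The aryl group could stabilise that charge there. C8 should also prefer to stay planar to retain conjugation with the aryl ring. The forecaster judged C8 more hindered than C1. So C1-C3 should be somewhat shorter than C8-C7.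

Behind energies and structures stands a neural network potential named OrbMol v2. The potential imitates ωB97M-V with def2-TZVPD. A small network taught on similar steps at the potential's target DFT level corrected geometries and energies alike. The scale is gas-phase electronic energy, from the complex of both partners.

The calculation arrives at a 14.5 kcal/mol barrier for this step. The blind guess of 20.0 kcal/mol for the barrier lies 5.5 kcal/mol over the calculated value. This step carries a reaction energy of -23.4 kcal/mol, from one end of the path to the other. The product has a C8-C7 length of 1.55 Å at the product end and C1-C3 at 1.54 Å at the path's end. The start is one located arrangement of the partners, in one conformer, which need not be the lowest.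

How far have the changing bonds come at the transition state? Charges and Wiberg bond orders are from GFN2-xTB. The new bonds carry a C8-C7 bond order of 0.27 at the saddle and a C1-C3 bond order of 0.31. The bond between the alkene carbons has a C7-C3 bond order of 1.52. The two carbon-nitrogen bonds at C8 show an N5-C8 bond order of 1.24 and a C8-N2 bond order of 1.23. Those at C1 show a C1-N11 bond order of 1.23 and a C1-N9 bond order of 1.22. The nitrogen-nitrogen bonds have an N11-N5 bond order of 1.53 and an N2-N9 bond order of 1.55.

How long are the new bonds there? The saddle point shows C8-C7 measuring 2.18 Å in the transition structure, and the guess of 2.27 Å for C8-C7 is 0.09 Å longer than the calculated value. C1-C3 at the transition state, 2.11 Å, is shorter than C8-C7, 2.18 Å; the blind forecast of 2.17 Å for C1-C3 at the saddle is 0.06 Å longer than the calculated value.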